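I start with the structures. `C[Si](C)(C)Oc1cccc[n:5]1.[CH2:4]1[O:3][O:6]1>>C[Si](C)(C)Oc1cccc[n+:5]1[O-:3].[CH2:4]=[O:6]` N5 is the ring nitrogen of a pyridine. The ring carbon on one side of N5 carries an oxygen, and that oxygen carries a silicon with three methyl groups. The ring carbon on the other side of N5 carries one hydrogen. The partner is a three-membered ring of one carbon and two oxygens. C4 is a methylene, bonded to both O3 and O6, and O3 is also bonded to O6. On the right of the arrow, O3 is bonded to N5 and has a negative formal charge, N5 has a positive one, and C4 stays bonded to O6. I write down the changes. N5-O3 forms. O3-O6 breaks. O3-C4 breaks. O6-C4 rises to a double bond. As drawn, from left to right, this step is an oxidation of a pyridine at nitrogen to its N-oxide by a dioxirane.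

Now my questions. How high is the barrier at this saddle point? Which kind of energy am I quoting? From which zero do I count?

The level is ωB97M-V/def2-TZVP//B3LYP-D3(BJ)/def2-SVP in the gas phase, the energies are given in electronic energy and a barrier is counted from the separated molecules, unless something else is named. The calculation gives a 19.6 kcal/mol barrier at ωB97M-V/def2-TZVP//B3LYP-D3(BJ)/def2-SVP in the gas phase, in electronic energy, above the separated molecules.

I go through the kinds of energy, one at a time. With zero-point energy comes a 20.2 kcal/mol barrier at ωB97M-V/def2-TZVP//B3LYP-D3(BJ)/def2-SVP in the gas phase, in electronic energy with zero-point energy, above the separated molecules. Enthalpy is next, with a 19.9 kcal/mol barrier at ωB97M-V/def2-TZVP//B3LYP-D3(BJ)/def2-SVP in the gas phase, in enthalpy, above the separated molecules. Harmonic free energy brings a 31.9 kcal/mol barrier at ωB97M-V/def2-TZVP//B3LYP-D3(BJ)/def2-SVP in the gas phase, in free energy (harmonic, 1 atm), above the separated molecules.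

The low modes are the next choice. The treatment after Grimme gives each vibration an entropy between that of a harmonic oscillator and that of a free rotor, the softer the vibration the closer to the rotor, while zero-point energy and enthalpy stay harmonic. That treatment brings a 32.4 kcal/mol barrier at ωB97M-V/def2-TZVP//B3LYP-D3(BJ)/def2-SVP in the gas phase, in free energy (low modes after Grimme, 1 atm), above the separated molecules.

Now the standard state. The harmonic count stands at a 30.0 kcal/mol barrier at ωB97M-V/def2-TZVP//B3LYP-D3(BJ)/def2-SVP in the gas phase, in free energy (harmonic, 1 M), above the separated molecules. The count with low modes after Grimme stands at a 30.5 kcal/mol barrier at ωB97M-V/def2-TZVP//B3LYP-D3(BJ)/def2-SVP in the gas phase, in free energy (low modes after Grimme, 1 M), above the separated molecules.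

Next, the zero. Two partners give me two places to count from: the separated molecules and the complex that they form. From the complex, the saddle point stands at a 21.9 kcal/mol barrier at ωB97M-V/def2-TZVP//B3LYP-D3(BJ)/def2-SVP in the gas phase, in electronic energy, above the complex of the two partners. The free-energy count from that complex comes to a 25.4 kcal/mol barrier at ωB97M-V/def2-TZVP//B3LYP-D3(BJ)/def2-SVP in the gas phase, in free energy (harmonic, 1 M), above the complex of the two partners.

Now the distance between the two zeros. Counted from the complex of the two partners the barrier in electronic energy at B3LYP-D3(BJ)/def2-SVP in the gas phase is 5.1 kcal/mol higher than counted from the separated molecules. The depth of the complex is no sharp number here: in a double-zeta basis close partners borrow each other's basis functions, and that lowers both the complex and the transition state by a few kcal/mol against the separated molecules.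

Where does the step lead? The step has a -27.3 kcal/mol reaction energy at ωB97M-V/def2-TZVP//B3LYP-D3(BJ)/def2-SVP in the gas phase, in electronic energy, between the minima at the two ends of the path. The path shows a -34.0 kcal/mol reaction energy at B3LYP-D3(BJ)/def2-SVP in the gas phase, in electronic energy, between the minima at the two ends of the path.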